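Molecule A, `[O:9]([C:2](F)(F)F)[c:3]1[c:8](-[c:6]2[c:5]([nH]c3cc(OC)c(Cl)cc3[c:1]2=[O:11])[CH3:7])[cH:10]ccc1`, opens at a methoxy group on a benzene ring, with a chlorine on the neighbouring carbon; that ring is fused to a pyridone ring holding a ring nitrogen with its hydrogen, and the walk round this ring reaches C6, bonded through C6-C8 to a second benzene ring. The energies and geometries were computed with a neural network potential, OrbMol v2. Molecule B, `[c:14]1([n:13]([c:12](c(cc1-c1nc(cs1)-c1ccc(C(F)(F)F)cc1)C(=O)N1CCN[C@H](C)C1)[CH:19]=C(C)C)-[c:16]1[cH:15]c(Cl)cc[c:17]1[O:18]CC)=O`, opens at the ethyl group on O18, which sits on C17 of a chlorinated benzene ring; the neighbouring C16 is bonded through N13-C16 to the nitrogen of a pyridone ring. The step, each time, is the passage of two linked aromatic rings through one plane. In each drawing a ring with a carbonyl group faces a benzene ring, but the axis joins carbon to carbon in molecule A and ring nitrogen to carbon in molecule B.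

Around C6-C8 of molecule A, C5 bears a methyl group, C1 bears a carbonyl oxygen, C3 bears an ether oxygen and C10 bears a hydrogen; in the flat form of molecule A C5 lines up with C10, and C1 with C3. The twist about C6-C8 of molecule A is about 70° in the first minimum, 5° in the transition structure and about 65° in the second minimum. The torsion angle C5-C6-C8-C3 of molecule A is 177° at the saddle. Where C5 of molecule A passes C10, the nearest approach is H7···H10 at 2.03 Å, and at the saddle point, where C1 of molecule A meets C3, O11···O9 is down to 2.54 Å. The angle C1-C6-C8 of molecule A goes from 117° in the first minimum to 124° in the transition structure and to 117° in the second minimum, and C6-C8 of molecule A goes from 1.48 Å in the first minimum to 1.49 Å at the transition state and to 1.48 Å in the second minimum. A turn about C3-O9 of molecule A comes with the motion. That bond joins the benzene ring to the trifluoromethoxy group.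

Next to the axis of molecule B, C14 bears a carbonyl oxygen, C12 bears an alkene or imine carbon, C15 bears a hydrogen and C17 bears an ether oxygen; going through the plane brings C12 of molecule B past C15 and C14 past C17. C19 is the first carbon of the methylpropenyl chain on C12, where molecule A has the methyl group on C5. At the saddle point the twist of one ring against the other of molecule B comes to 8°; it is about 85° in the first minimum and about 70° in the second minimum. At the saddle point, where C12 of molecule B meets C15, C19···H15 is down to 2.32 Å. O18-C17 of molecule B turns as well on the way. That bond joins the ethoxy oxygen to its benzene ring.

Gas-phase electronic energy is meant, measured from the first minimum. The two paths cross a saddle point 24.5 kcal/mol above the start for molecule A and a climb of 30.5 kcal/mol to the saddle point for molecule B. One starting conformer of each molecule was followed. End minus start of molecule A comes to 0.9 kcal/mol, and the two count as level. End minus start of molecule B comes to 0.2 kcal/mol, and the two count as level. Molecule B has the higher barrier, 6.0 kcal/mol above that of molecule A. Away from the axis, molecule A carries its chlorine and methoxy group on a fused ring system, whereas the pyridone of molecule B carries a methylpiperazine amide and a thiazole bearing a trifluoromethylphenyl group. These molecules differ in more than the groups beside the axis. All the figures above come from one treatment, applied alike to both drawings. The potential aims to copy ωB97M-V/def2-TZVPD. Each path runs from the first minimum through the transition state to the second minimum. A single saddle point was located in each molecule, and more may exist.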